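Look at what sits on the reacting atoms in this reaction: `CC(C)/[CH:1]=[S+:6]/[O-:7].C/[CH:3]=[CH:9]/C>>CC(C)[C@@H:1]1[S:6][O:7][C@@H:9](C)[C@@H:3]1C`. C1 carries a hydrogen and an isopropyl group and is double-bonded to S6. S6 has a formal positive charge and bears O7, which has a formal negative charge. On the other molecule, C3 and C9 each carry one methyl group, drawn trans across their double bond.

What has to change? C1-C3 forms, and O7-C9 forms. C1-S6 drops to a single bond, and C3-C9 drops to a single bond. The product is a five-membered ring with sulfur and oxygen side by side.

As drawn, from left to right, this step is a 1,3-dipolar cycloaddition of a sulfine (a thiocarbonyl oxide) to an alkene.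

What would a forecaster make of this from the structures alone? The two methyl groups should help the carbon end only mildly. The forecaster expected a cost from those methyl groups and from the isopropyl group as the termini approach. The forecaster concluded that the barrier should sit above that of a small activated dipole. For the energy of the whole step, the forecaster reasoned that a weak carbon-sulfur pi bond would be readily given up for two reasonably strong sigma bonds. It expected a clearly exothermic step tempered by the alkyl groups on the ring and by the lost charge delocalization of the dipole.

How high is the climb? Fix the terms before any number: what follows is electronic energy at ωB97M-V/def2-TZVP on geometries from B3LYP-D3(BJ)/def2-SVP in the gas phase wherever nothing else is named, with each barrier counted from the separated molecules. For the saddle point, the calculation arrives at a 19.7 kcal/mol barrier in electronic energy above the separated molecules at ωB97M-V/def2-TZVP//B3LYP-D3(BJ)/def2-SVP in the gas phase. The blind forecast of 19.0 kcal/mol for the barrier in electronic energy above the separated molecules at ωB97M-V/def2-TZVP//B3LYP-D3(BJ)/def2-SVP in the gas phase lies 0.7 kcal/mol under the calculated value and counts as a hit.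

But which barrier do you quote? Walk through the kinds of energy. The opening move is this: going from electronic energy to electronic energy with zero-point energy at B3LYP-D3(BJ)/def2-SVP in the gas phase raises the barrier, counted from the separated molecules, by 1.5 kcal/mol. Take the next kind and you reach a 20.5 kcal/mol barrier in enthalpy above the separated molecules at ωB97M-V/def2-TZVP//B3LYP-D3(BJ)/def2-SVP in the gas phase. And free energy? Here you meet a 33.7 kcal/mol barrier in free energy (harmonic, 1 atm) above the separated molecules at ωB97M-V/def2-TZVP//B3LYP-D3(BJ)/def2-SVP in the gas phase. Change the treatment of the low modes and you find a 34.1 kcal/mol barrier in free energy (low modes after Grimme, 1 atm) above the separated molecules at ωB97M-V/def2-TZVP//B3LYP-D3(BJ)/def2-SVP in the gas phase.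

The standard state of a free energy is the reference concentration of each molecule, and for dissolved molecules it is set as a molarity, where a gas is referred to a pressure. Switch to the molar state and you have a 31.8 kcal/mol barrier in free energy (harmonic, 1 M) above the separated molecules at ωB97M-V/def2-TZVP//B3LYP-D3(BJ)/def2-SVP in the gas phase. The other treatment of the low modes then gives a 32.2 kcal/mol barrier in free energy (low modes after Grimme, 1 M) above the separated molecules at ωB97M-V/def2-TZVP//B3LYP-D3(BJ)/def2-SVP in the gas phase.

Where does the step lead? The path ends with a -30.9 kcal/mol reaction energy in electronic energy between the minima at the two ends of the path at ωB97M-V/def2-TZVP//B3LYP-D3(BJ)/def2-SVP in the gas phase. The geometry method reports a -35.7 kcal/mol reaction energy in electronic energy between the minima at the two ends of the path at B3LYP-D3(BJ)/def2-SVP in the gas phase. The third figure is a -35.7 kcal/mol reaction energy in electronic energy between the separate, relaxed molecules of the two sides at ωB97M-V/def2-TZVP//B3LYP-D3(BJ)/def2-SVP in the gas phase. The blind forecast of -28.0 kcal/mol for the reaction energy in electronic energy between the separate, relaxed molecules of the two sides at ωB97M-V/def2-TZVP//B3LYP-D3(BJ)/def2-SVP in the gas phase lies 7.7 kcal/mol over the calculated value.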